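Read the groups at the reacting atoms straight off the drawing: `COC(=O)[N-:9]/[N+:2](C)=[N:8]/C.N#CC[C:7]#[CH:1]>>COC(=O)[N:9]1[N:2](C)[N:8](C)[C:7](CC#N)=[CH:1]1`. The step drawn here, read from left to right, is a 1,3-dipolar cycloaddition of an azimine to an alkyne. In the azimine `C/[N:8]=[N+:2](\C)[N-:9]C(=O)OC`, three nitrogens stand in a chain. N9, at one end, carries a methoxycarbonyl group and the formal negative charge. N2, in the middle, carries a methyl group and the formal positive charge, and a double bond joins it to N8. N8, at the other end, carries a methyl group of its own. The alkyne `[CH:1]#[C:7]CC#N` has a triple bond between C1 and C7. C1 is the terminal carbon and holds one hydrogen, while C7 holds a methylene group that bears the cyano group. Two bonds form, N8-C7 and N9-C1. N8-N2 drops to a single bond, and C7-C1, triple in the alkyne, is a double bond in the product. That product, `COC(=O)N1C=C(CC#N)N(C)N1C`, is a five-membered ring of three nitrogens and two carbons, and it has no formal charges. The geometries are those optimised in the gas phase, and a solvent model enters by single-point energies on them; one level serves throughout, B3LYP-D3(BJ)/def2-SVP, and the energies are electronic; barriers are heights above the separated molecules. For this step the calculation gives a barrier of 10.9 kcal/mol in a conductor-like polarizable continuum model of acetonitrile and of 10.2 kcal/mol in the SMD (solvation model based on density) continuum model of acetonitrile: the change of model shifts the barrier by -0.7 kcal/mol. Taking the 418 counted steps of the class together, the median of the shifts is -1.0 kcal/mol, and -1.5 kcal/mol to -0.5 kcal/mol is the span of eight in ten; this step belongs to those counted and lies within that span. Should a further step of the class come up, to get the barrier in the SMD model of acetonitrile, take 1.0 kcal/mol off the one in the conductor-like model of acetonitrile; the margin on that is 0.5 kcal/mol, the farthest that the span runs from its median; the margin takes up the spread of the shift: how near a continuum model comes to a real solvent is another matter. Carried out on this step, the rule gives 10.9 kcal/mol less 1.0 kcal/mol, that is 9.9 kcal/mol; in the SMD model of acetonitrile the calculation finds 10.2 kcal/mol, so that 0.3 kcal/mol lies between the two, inside the margin; without the 1.0 kcal/mol of the rule the gap is 0.7 kcal/mol. On the same geometries the more reliable ωB97M-V/def2-TZVP puts this step's gas-phase barrier 7.0 kcal/mol higher than B3LYP-D3(BJ)/def2-SVP does.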